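Which molecules stand on each side of this step, and which bonds change between them?

Read the groups off the drawing: `CS[C:3](=[S:9])[O:4][C:2](C)(C)[CH2:8]c1ccco1>>CS[C:3]([SH:9])=[O:4].C[C:2](C)=[CH:8]c1ccco1`.

The step drawn here, read from left to right, is a Chugaev elimination.

The left side is a single molecule, a xanthate ester. C2 carries two methyl groups and is bound to O4, and O4 links C2 to C3. The thiocarbonyl end of the ester, C3 and S9, carries a methylthio group. Next to C2 stands C8, a methylene carbon that bears H8 and the furan ring.

The right side holds two molecules. One of them, `CSC(=O)S`, is a carbonyl compound with a methylthio group and a thiol group on its carbonyl carbon. The other, `CC(C)=Cc1ccco1`, is an alkene with the furan ring at one end of its double bond and two methyl groups at the other.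

One bond is new on the product side: H8-S9, which gives the thiol group its hydrogen. Two bonds are gone: H8-C8 and C2-O4. C8-C2 rises to a double bond. O4-C3 rises to a double bond. C3-S9 drops to a single bond. At the transition state the reacting atoms H8, S9, C3, O4, C2 and C8 form a ring of six atoms.

In this class one molecule becomes two; a single level serves throughout, B3LYP-D3(BJ)/def2-SVP in the gas phase, for geometries and harmonic frequencies too; for both reaction energies the reactant side's energy is taken off the product side's: a difference between the separate, relaxed molecules of the two sides; free energies are for ideal gases at 298.15 K, each species at 1 atm. In electronic energy the reaction energy is 11.1 kcal/mol, in free energy -7.5 kcal/mol: this step's correction comes to -18.6 kcal/mol. By itself the entropy term is -14.8 kcal/mol: each of the two products has translation and rotation of its own, where the one reactant had a single share; zero-point energy and thermal enthalpy make up the other -3.8 kcal/mol of the correction. Class aside, over 8,144 computed steps in which one molecule becomes two, none larger than 24 non-hydrogen atoms, -15.1 kcal/mol is the median correction, and from -17.1 kcal/mol to -13.3 kcal/mol lie four in five; where no class is known, take 15.1 kcal/mol off the electronic reaction energy and keep a margin of 2.0 kcal/mol. That margin comes from the steps counted, most of which lose a small molecule, and does not hold for every class: many steps that split a molecule take off about 18 kcal/mol. In this class by itself 152 steps are counted: a median correction of -18.1 kcal/mol, with four in five from -19.3 kcal/mol to -17.2 kcal/mol; the step told here stands inside that range. Knowing the class sharpens the estimate: take 18.1 kcal/mol off the electronic reaction energy of a further step to reach the one in free energy, margin 1.2 kcal/mol, that range's farthest reach from its median; the margins told here describe the correction's spread, not the reaction energy's accuracy. The coarser rule, worked on this step, gives -4.0 kcal/mol where the calculation has -7.5 kcal/mol: 3.5 kcal/mol apart, outside the coarser rule's margin of 2.0 kcal/mol. The class's rule, worked likewise: 11.1 kcal/mol less 18.1 kcal/mol gives -7.0 kcal/mol, 0.5 kcal/mol from the computed -7.5 kcal/mol, inside the class's margin of 1.2 kcal/mol; on this step the class's rule is the closer of the two.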